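Step to keep for later, as drawn: `c1cncc(/N=C/C2=C3N(C(C([C@](OCC(F)(F)F)([O-:8])[NH2+:7]CCC)=CN3)=O)[C@H](C)CC2)c1.c1ccc[c:5](=[O:9])[nH:10]1>>C12=C(CC[C@@H](C)N2C(C([C@](OCC(F)(F)F)([OH:8])[NH:7]CCC)=CN1)=O)/C=N/c1cccnc1.[OH:9][c:5]1cccc[n:10]1`.

The forecaster pictured the pyridone as a shuttle bridging O8 and N7 of the substrate. Reading the drawing myself: in the substrate one carbon carries both O8, with a negative charge, and N7, with a positive charge and with H7 on it. In the pyridone, H10 is bonded to N10 and O9 is double-bonded to C5. In the products, the former H10 is on O8, the former H7 is on O9, and N7 is neutral. Two bonds form, O8-H10 and H7-O9. Two bonds break, N7-H7 and N10-H10. O9-C5 turns into a single bond. The change drawn is a proton relay through 2-pyridone which converts a zwitterionic tetrahedral adduct into the neutral one.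

Now the forecaster's reasoning, kept short. The forecaster reasoned, mistakenly, that O8 would be a far stronger base than the nitrogen of a deprotonated pyridone; in fact O8, with ammonium and trifluoroethoxy groups on its carbon, is much less basic than an ordinary alkoxide. It reasoned that the proton on N7 would not be acidic enough to protonate a neutral carbonyl oxygen until O9 had gained electron density from the loss of H10. The forecaster therefore expected one concerted but asynchronous transfer, with H10 moving first. That should make the pyridone ring anion-like and raise the basicity of O9, and O9 should then pull H7 from N7. The forecaster judged the contacts between shuttle and substrate to be short, and it inferred its barrier from that. The forecaster expected O8-H10 to be nearly formed at the saddle point. The forecaster also expected H7-O9 to be the longer distance there, because the second transfer should be behind the first.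

On to the calculation. The source of the energies and geometries is a neural network potential, OrbMol v2. Energies are gas-phase electronic energy, measured from the minimum on the reactant side; at the reactant end the molecules form one complex.

How high is the step? The calculation gives it a barrier of 4.3 kcal/mol. The blind forecast of 3.0 kcal/mol for the barrier ended up 1.3 kcal/mol too low. For the overall balance of the step, the computed value is a -1.7 kcal/mol reaction energy from one end of the path to the other, with the products still together as one complex. The start is one located arrangement of the partners, in one conformer, which need not be the lowest.

Next the geometry, picture by picture. The reactants carry N7-H7 measuring 1.05 Å at the reactant end and N10-H10 measuring 1.06 Å at the reactant end. The products carry O8-H10 measuring 1.00 Å at the product end and H7-O9 measuring 1.01 Å in the path's last minimum.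

Then the saddle point, with the two bonds that break. N7-H7 in the transition structure, 1.13 Å, is shorter than N10-H10, 1.36 Å. The bond orders are Wiberg's, by GFN2-xTB. The optimised structure there has a bond order of 0.64 for N7-H7 at the saddle point and a bond order of 0.34 for N10-H10. For the two bonds that form, the same structure has a bond order of 0.52 for O8-H10 and a bond order of 0.24 for H7-O9. The carbon-oxygen bond of the pyridone ring comes with a bond order of 1.38 for O9-C5.

What remains is the pair of distances the forecaster named. The proton on O8 gives O8-H10 at 1.14 Å at the transition state. The forecast of 1.10 Å for O8-H10 ended up 0.04 Å too short. The proton heading for the ring oxygen gives an H7-O9 separation of 1.42 Å at the saddle point. The forecast of 1.35 Å for H7-O9 was 0.07 Å too short. The potential stands in for ωB97M-V in def2-TZVPD. The energy of the saddle point was lowered by three tenths of a kcal/mol, a correction fitted to DFT on similar steps. Zero-point energy is missing from the electronic energies, while a hydrogen moves in this step. Not drawn is a hydrogen bond at the start, from a hydrogen on nitrogen of the substrate to a carbonyl oxygen of the substrate.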